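How high is the barrier for this turn? I go to the drawing first. `C(N(c1c(CC)[n:2][n:9]2[c:7]([cH:1]ccc12)-[c:8]1[c:6]([CH3:10])cc(OC)c[c:5]1[CH3:3])CC1CC1)C1CC1` The origin of both energies and geometries is the neural network potential OrbMol v2. I read the structure before I touch any figure. One bond carries the motion, C7-C8, and it joins the two ring systems. No bond forms or breaks: this is a turn around the bond linking two aromatic rings, through the plane. C7 sits in a fused pair, a five-membered ring and a six-membered ring sharing an edge. N9 stands at the fusion, bonded to N2. The five-membered ring carries an ethyl group and a nitrogen bearing two cyclopropylmethyl groups. I set those aside. C8 sits in a benzene ring with a methoxy group opposite it. Of the four atoms beside the axis, C1 bears a hydrogen, N9 belongs to a fused ring, C5 bears a methyl group and C6 bears a methyl group. The drawing leaves me questions. Which atom passes which? How far do the ring planes swing? How near do the atoms come? Does the axis stretch, and does the angle at C8 give way? Do the two ends lie level? I take them in turn. At the saddle point N9 faces C5 and C1 faces C6. The angle between the two ring planes goes from about 75° in the form it leaves to 8° at the transition state and to about 80° in the form it reaches. The dihedral angle N9-C7-C8-C6 measures 177° in the transition structure. Now I look at the two meeting places. At the transition state, where N9 meets C5, N2···H3 is down to 2.34 Å. At the transition state, where C1 meets C6, H1···H10 is down to 1.91 Å. Then I check the axis and the angle beside it. C7-C8 stands at 1.50 Å at the saddle, against 1.48 Å in the form it leaves and 1.48 Å in the form it reaches. In the form it leaves the angle C7-C8-C6 is 120°, at the transition state 117°, in the form it reaches 120°. That settles the shape. The potential approximates ωB97M-V with def2-TZVPD. I turn to the energies. Energies are gas-phase electronic energy, counted from the first minimum. I read off a barrier of 32.7 kcal/mol. The path started from one initial conformer. End minus start comes to 0.2 kcal/mol, and the two count as level. I have one last note for my own account of the turn. A turn in the opposite sense is equivalent in the drawing, as one ring is symmetric about the axis, and was not computed.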